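In the reactant `C[CH:1](C)[N+:3](N)([O-:6])CN`, C1 is the central carbon of an isopropyl group: it carries two methyl groups and one hydrogen, and its fourth bond goes to N3. N3 has four substituents and a formal positive charge; besides C1 it bears an amino group, a methylene carbon with a second amino group on it, and O6, which is attached to N3 alone and carries a formal negative charge. The step is drawn as `C[CH:1](C)[N+:3](N)(CN)[O-:6]>>C[CH:1](C)[O:6][N:3](N)CN`. The class of this step gathers steps that start from one molecule, drawn from a public data set and recomputed alike, in each of which, as here, a carbon-oxygen bond forms and a carbon-nitrogen bond breaks. The class takes in which changing bonds share an atom and leaves out all else in a structure; in size the members go up to 10 non-hydrogen atoms. The two formal charges of the reactant stand on neighbouring atoms, and the molecule as a whole is neutral. Two bonds change: C1-O6 forms and C1-N3 breaks. C1 is the atom that these two bonds share, and it exchanges N3 for O6 as its partner. In the product `C[CH:1](C)[O:6][N:3](N)CN`, the new bond makes O6 an oxygen with two neighbours, C1 and N3, and neither O6 nor N3 carries a formal charge; N3 now has three substituents. On geometries from B3LYP-D3(BJ)/def2-SVP throughout: electronic energies in the gas phase, with barriers from the minimum at the reactant end of the path. At B3LYP/def2-SVP this step's barrier is 60.0 kcal/mol, at B3LYP-D3(BJ)/def2-SVP 60.9 kcal/mol: a move by +0.9 kcal/mol. The class's own record, 145 steps computed alike: a median move of +0.8 kcal/mol, eight of ten from +0.2 kcal/mol to +1.2 kcal/mol: this step lies inside that span. The barrier at B3LYP/def2-SVP with the class's median added came within 0.6 kcal/mol of the barrier at B3LYP-D3(BJ)/def2-SVP in eight of ten or more of these steps: allow for as much on a next step of the class. Taken as it is, this step's barrier at B3LYP/def2-SVP misses the one at B3LYP-D3(BJ)/def2-SVP by 0.9 kcal/mol; the sum with the median, 60.8 kcal/mol, is 0.1 kcal/mol off, within the allowance. This step is one of the 145 steps counted.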